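Question: when the nitrone `C/[CH:2]=[N+:5](/C)[O-:4]` adds to propyne `C[C:8]#[CH:9]`, which way round does the alkyne add, and how high is the barrier for each orientation?

Begin with the groups on the reacting atoms. In the nitrone, C2 carries one methyl group and one hydrogen and is drawn with a double bond to N5. N5 holds the formal positive charge and a methyl group of its own. O4 holds the formal negative charge and has no substituent. In the alkyne, C8 carries a methyl group and C9 carries a hydrogen.

The fork lies in how the alkyne is turned. On the substituted carbon at oxygen path, C2-C9 forms and O4-C8 forms, giving `C[C:8]1=[CH:9][C@@H:2](C)[N:5](C)[O:4]1`. On the substituted carbon at carbon path, C2-C8 forms and O4-C9 forms, giving `CC1=CON(C)[C@@H]1C`. On either path the reacting atoms make up a ring of five atoms at the transition state.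

What would one expect from the structures alone? The forecaster reasoned that the positive nitrogen pulls density away from C2, and that O4 should be the end with density to give. The forecaster argued that the methyl group on C8 pushes density toward C9, and that C8 should tolerate positive character at the transition state. It reasoned that pairing C9 with C2 and C8 with O4 would be the better electronic match. The forecaster thought that the other orientation would bring three methyl groups close to one another around the new carbon-carbon bond. The forecaster judged both effects weak for a plain alkyl alkyne, so the gap between the barriers was expected to be small.

Now follow each path to its saddle point. The calculation gives lengths of 2.18 Å for C2-C9 and 2.18 Å for O4-C8 at the transition state of the substituted carbon at oxygen path. For the rival orientation it gives lengths of 2.21 Å for C2-C8 and 2.10 Å for O4-C9 at the transition state of the substituted carbon at carbon path. On how far the bonds have come, the bond orders are of Wiberg's kind, in the IAO basis, at B3LYP-D3(BJ)/def2-SVP. By that count, the mean share of their change in bond order that the two forming bonds have made at the transition state of the substituted carbon at carbon path, 32%, and that at the transition state of the substituted carbon at oxygen path, 31%, are about the same. As to position along the path, the transition state is early in both paths. Within the second orientation, C2-C8 and O4-C9 are about equally far along at the transition state of the substituted carbon at carbon path. Setting the two saddle points side by side, the calculation finds that the synchronicity at the transition state of the substituted carbon at oxygen path, 0.87, is smaller than that at the transition state of the substituted carbon at carbon path, 0.94.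

The energies need a convention: the level is M06-2X/def2-TZVP//B3LYP-D3(BJ)/def2-SVP in the gas phase and the energies are given in electronic energy, unless something else is named; a barrier is counted from the separated molecules. On the two barriers: the blind forecast that the substituted carbon at oxygen path would have the lower barrier holds: the barrier in electronic energy above the separated molecules at M06-2X/def2-TZVP//B3LYP-D3(BJ)/def2-SVP in the gas phase on the substituted carbon at oxygen path, 16.1 kcal/mol, is lower than that on the substituted carbon at carbon path, 18.8 kcal/mol. According to the calculation, the barrier in electronic energy above the separated molecules at M06-2X/def2-TZVP//B3LYP-D3(BJ)/def2-SVP in the gas phase of the substituted carbon at oxygen path lies 2.7 kcal/mol below that of the substituted carbon at carbon path. The verdict on the fork is that the substituted carbon at oxygen path is favoured over the substituted carbon at carbon path, of the paths computed. On the size of the margin: the blind forecast of 1.5 kcal/mol for the gap by which the substituted carbon at oxygen path would lie below the other, both barriers taken in electronic energy above the separated molecules at M06-2X/def2-TZVP//B3LYP-D3(BJ)/def2-SVP in the gas phase, came out 1.2 kcal/mol too small, which counts as a hit. For the product side, the calculation finds that the reaction energy in electronic energy between the separate, relaxed molecules of the two sides at M06-2X/def2-TZVP//B3LYP-D3(BJ)/def2-SVP in the gas phase on the substituted carbon at carbon path, -43.3 kcal/mol, is higher than that on the substituted carbon at oxygen path, -46.7 kcal/mol. At the level of the geometries themselves, the barrier in electronic energy above the separated molecules at B3LYP-D3(BJ)/def2-SVP in the gas phase on the substituted carbon at oxygen path, 9.9 kcal/mol, is lower than that on the substituted carbon at carbon path, 12.6 kcal/mol.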